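`CC(C)[N+:9](=[CH2:8])[B-:7](F)(F)[CH2:4]/[CH:6]=[CH:2]/C>>CC(C)[N:9]([CH2:8][C@H:2](C)[CH:6]=[CH2:4])[B:7](F)F`

`COC(OC)[N+:9](=[CH2:8])[B-:7](F)(F)[CH2:4]/[CH:6]=[CH:2]/C>>COC(OC)[N:9]([CH2:8][C@@H:2](C)[CH:6]=[CH2:4])[B:7](F)F`

As drawn, from left to right, either reaction is a transfer of the allyl group from boron to the imine carbon within the adduct of an allylborane with an imine, over a ring of six, giving an aminoborane.

Both members start from the same frame. N9 carries a formal positive charge and is double-bonded to the methylene carbon C8; B7 carries a formal negative charge and bears two fluorine atoms, and N9 and B7 are joined by a single bond. On B7 stands a butenyl chain: the methylene carbon C4 is bonded to C6, C6 is double-bonded to C2, and C2 bears a methyl group. In both members C2-C8 forms and C4-B7 breaks, while C2-C6 drops to a single bond and C6-C4 rises to a double bond. The ring of six holds C2, C6, C4, B7, N9 and C8. The one group changed stands on N9, an atom of that ring, and forms or breaks no bond itself: in the isopropyl member its carbon bound to N9 bears two methyl groups, in the dimethoxymethyl member two methoxy groups. N9-C8, next to that group, drops to a single bond. Each product carries no formal charge: N9 is bonded to B7, C8 and the changed group, and C2 bears the methyl group, C8 and the vinyl group made of C6 and C4.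

Gaps of 1.0 kcal/mol or less are left uncalled; the zero of both barriers is the reactant at its lowest located minimum; each structure is optimised at B3LYP-D3(BJ)/def2-SVP, and the harmonic frequencies are computed on it at the same level; the level and the medium stay the same throughout: B3LYP-D3(BJ)/def2-SVP, in the gas phase; 298.15 K and 1 atm, ideal gas, are the conditions of the free energies.

In electronic energy the barrier is 7.5 kcal/mol for the isopropyl member and 2.2 kcal/mol for the dimethoxymethyl member: the dimethoxymethyl member has the lower barrier, by 5.3 kcal/mol.

In free energy the calculation gives 9.1 kcal/mol for the isopropyl member and 4.0 kcal/mol for the dimethoxymethyl member; the dimethoxymethyl member's is the lower by 5.1 kcal/mol.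

The isopropyl member's barrier moves by +1.6 kcal/mol from electronic energy to free energy, the dimethoxymethyl member's by +1.8 kcal/mol; the gap between the two, counted as the dimethoxymethyl member's barrier less the isopropyl member's, changes from -5.3 kcal/mol to -5.1 kcal/mol, by 0.2 kcal/mol.

With 182 pairs of 134 reactions of this class counted, 1.6 kcal/mol is the median size of a barrier's move and 0.3 kcal/mol that of a gap's; eight of ten gaps move by 0.6 kcal/mol or less; where the gap is called in electronic energy, in 117 pairs, the order holds in free energy in 106, turns in none and is too close to call in 11; the class's count takes in this pair too.

Should a further pair of this class come up, the gap in electronic energy stands for the gap in free energy, give or take 0.6 kcal/mol in eight cases of ten; a single barrier is another matter: its median move, 1.6 kcal/mol, is at least twice the gap's, 0.3 kcal/mol; these numbers leave aside how near the harmonic treatment comes to the truth.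

Here the gap moves by 0.2 kcal/mol, which is within the allowance of 0.6 kcal/mol; the pair's order holds: the dimethoxymethyl member has the lower barrier in electronic energy and in free energy.

How often such an estimate holds was counted on some computed cases of the class; for further cases it may hold less often.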